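What could the forecaster see? It had the drawn structures, the bonds that change, the level and the medium. It had no energy, no length and no charge from the calculation. The step as drawn is `F[C:6]([CH:3]=[CH2:9])=[CH2:5].FC(F)[CH:2]=[O:8]>>FC(F)[C@H:2]1[CH2:5][C:6](F)=[CH:3][CH2:9][O:8]1`. The step drawn here, read from left to right, is a hetero-Diels-Alder reaction of a diene with a heterodienophile. Partner A is `[CH2:9]=[CH:3][C:6](=[CH2:5])F`, which bears C3, C5, C6 and C9, and partner B is `[O:8]=[CH:2]C(F)F`, which bears C2 and O8.

What can be read off the drawing? Partner A carries a fluorine on C6, and C5 and C9 are its two methylene ends. Partner B carries a difluoromethyl group on the carbonyl carbon C2. Two bonds form, C5-C2 and C9-O8, and they close a six-membered ring that holds O8. In the product C6-C3 rises to a double bond, while C5-C6, C3-C9 and C2-O8 each drop to a single bond.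

What might be inferred from that alone? The forecaster reasoned that the difluoromethyl group would make C2 a good electrophile. It reasoned that the fluorine on C6 would push electron density onto C5, and that C5 would be the more nucleophilic end. C5-C2 should then be the bond that has come further at the transition state, with C9-O8 noticeably longer. The forecaster argued that this polar match should lower the barrier, and that a carbonyl would still be a poor dienophile. The forecaster reasoned that the step would be quite exothermic. It concluded that the transition state would be early, with both forming bonds still long.

What does the calculation have to settle? The shape of the path is the basic question. The path has a single stage, and its transition state has a single imaginary frequency of 510i cm-1. That transition state is endo, and its reacting atoms form a ring of six atoms.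

How long is the carbon-carbon contact there? The optimised structure has C5-C2 at 2.01 Å at the transition state. The forecast of 2.08 Å for C5-C2 is 0.07 Å longer than the calculated value and counts as a hit. For the contact to oxygen, the same structure has C9-O8 at 2.12 Å. The forecast of 2.30 Å for C9-O8 is 0.18 Å longer than the calculated value. The finished ring has C5-C2 at 1.53 Å at the product end of the path and C9-O8 at 1.42 Å.

A scale comes next: the bond orders are of Wiberg's kind, in the IAO basis and the charges are IAO charges, at B3LYP-D3(BJ)/def2-SVP. How far have the forming bonds come on it? The bond order of C5-C2 at the transition state, 0.48, is larger than that of C9-O8, 0.30. Measured against the whole change, C5-C2 stands at 48% of its change in bond order at the transition state, and C9-O8 stands at 31% of its change in bond order. On average the two forming bonds stand at 39% of their change in bond order. The blind forecast that the transition state would be early holds: the transition state is early.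

What of the bonds already drawn? Among them the structure has C2-O8 with a bond order of 1.46 at the transition state and C3-C9 with a bond order of 1.54. And what moves in the imaginary mode? C5-C2 makes up 68% of the stretching of the two forming bonds in the imaginary mode, and C9-O8 makes up 32% of the stretching of the two forming bonds in the imaginary mode.

Does charge pass between the partners? Partner A has given up 0.25 e of charge at the transition state, and partner B has taken up 0.25 e of charge at the transition state. Which pair of frontier orbitals is the closer one? The gap from the HOMO of partner A to the LUMO of partner B at B3LYP-D3(BJ)/def2-SVP, 4.7 eV, is smaller than the gap from the HOMO of partner B to the LUMO of partner A at B3LYP-D3(BJ)/def2-SVP, 6.6 eV.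

Only now do energies enter. Unless the sentence names something else, read every energy as electronic energy at ωB97M-V/def2-TZVP on geometries from B3LYP-D3(BJ)/def2-SVP in the gas phase and every barrier as measured from the separated molecules. What separates the two ends of the path? The calculation gives a reaction energy of -33.5 kcal/mol in electronic energy between the separate, relaxed molecules of the two sides at ωB97M-V/def2-TZVP//B3LYP-D3(BJ)/def2-SVP in the gas phase. And what goes into the cost of reaching the saddle point? The 24.0 kcal/mol of electronic energy to distort partner A, the 14.0 kcal/mol of electronic energy to distort partner B and the electronic interaction energy of -25.1 kcal/mol between them add up to the barrier of 12.9 kcal/mol in electronic energy above the separated molecules at B3LYP-D3(BJ)/def2-SVP in the gas phase. How high is the climb itself? It comes out as a barrier of 18.6 kcal/mol in electronic energy above the separated molecules at ωB97M-V/def2-TZVP//B3LYP-D3(BJ)/def2-SVP in the gas phase. The blind forecast of 21.0 kcal/mol for the barrier in electronic energy above the separated molecules at ωB97M-V/def2-TZVP//B3LYP-D3(BJ)/def2-SVP in the gas phase lies 2.4 kcal/mol over the calculated value.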